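How close can someone get to the barrier and the transition state of this step with only the drawing to go on?

Begin with what the forecaster could see, and what it could not. It had the two structures, the bonds that change, the level, the medium and the question. It had no number from the calculation. Here is the drawing: `C[N:6]([CH:9]=[O:7])[Si:2](C)(C)C>>C/[N:6]=[CH:9]/[O:7][Si:2](C)(C)C`. As drawn, from left to right, this step is a 1,3-shift of a silyl group from nitrogen to oxygen.

Read the left side slowly. N6 carries a methyl group, the formyl carbon C9 and Si2, and Si2 carries three methyl groups. C9 is double-bonded to O7 and bears one hydrogen. On the right side Si2 is bonded to O7, and N6 is double-bonded to C9. So Si2-O7 forms and Si2-N6 breaks, while N6-C9 rises to a double bond and C9-O7 drops to a single bond.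

Now follow the reasoning from those structures. The forecaster pictured silicon bridging N6 and O7 at the saddle point. It reasoned that silicon would tolerate such bridging. The forecaster expected Si2-N6 to be stretched beyond a normal single bond at that point. Si2-O7 should likewise be a clearly partial bond there. The forecaster reasoned that both partial bonds would be weak, and it concluded that this weakness would set the height of the barrier. The forecaster assumed that the two sides would be close in energy. The transition state should then stand near the middle of the path.

Let us go through the calculation one item at a time, and geometry comes first. For the bond being given up, the optimised structures have Si2-N6 measuring 1.81 Å at the reactant end of the path and Si2-N6 measuring 2.07 Å at the transition state. The forecast of 2.08 Å for Si2-N6 came out 0.01 Å too long, which counts as a hit. Turn to the oxygen side, where the saddle point has Si2-O7 measuring 2.01 Å. The forecast of 1.97 Å for Si2-O7 came out 0.04 Å too short, which counts as a hit. The path ends with Si2-O7 measuring 1.73 Å at the product end of the path.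

The saddle point carries a single imaginary frequency of 203i cm-1. Two shares describe that motion. Of the stretching of the two forming and breaking bonds in the imaginary mode, Si2-O7 makes up 60%. Of the stretching of the two forming and breaking bonds in the imaginary mode, Si2-N6 makes up 40%.

Your next concern is how far the bonds have come, and for that we need a scale. Bond orders are Wiberg bond orders in the IAO basis and charges are IAO charges, at B3LYP-D3(BJ)/def2-SVP. On that scale the saddle point has an Si2-O7 bond order of 0.40 at the transition state and an Si2-N6 bond order of 0.44. Beside these stand an N6-C9 bond order of 1.57 and a C9-O7 bond order of 1.35. Si2-O7 has made 56% of its change in bond order, and Si2-N6 has made 43% of its change in bond order. On average the two forming and breaking bonds stand at 50% of their change in bond order. The blind forecast that the transition state would be central holds: this is a central transition state. The computed path has a synchronicity of 0.87 at the transition state. Along the path the bonds change in one stage.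

The atoms of the shift can be followed as well. For silicon the calculation has Si2 with a charge of 1.20 e at the reactant end of the path and Si2 with a charge of 1.21 e at the transition state. The atom it leaves shows N6 with a charge of -0.43 e at the reactant end of the path and N6 with a charge of -0.35 e at the transition state. The atom it approaches shows O7 with a charge of -0.48 e at the reactant end of the path and O7 with a charge of -0.52 e at the transition state.

That leaves the energies, and they need a convention. What follows is free energy (harmonic, 1 M) at ωB97M-V/def2-TZVP on geometries from B3LYP-D3(BJ)/def2-SVP in the gas phase wherever nothing else is named, with each barrier counted from the reactant at its lowest located minimum. For the step as a whole, the calculation gives a reaction energy of 0.8 kcal/mol in free energy (harmonic, 1 M) between the separate, relaxed molecules of the two sides at ωB97M-V/def2-TZVP//B3LYP-D3(BJ)/def2-SVP in the gas phase.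

You may also ask about a surrounding medium, so here are two continuum treatments of one solvent. Going from the gas phase to a conductor-like polarizable continuum model of acetonitrile at B3LYP-D3(BJ)/def2-SVP, in electronic energy, raises the barrier, counted from the reactant at its lowest located minimum, by 1.2 kcal/mol. Going from the gas phase to the SMD (solvation model based on density) continuum model of acetonitrile at B3LYP-D3(BJ)/def2-SVP, in electronic energy, moves the barrier, counted from the reactant at its lowest located minimum, by 0.6 kcal/mol, which counts as about the same.

Finally we come to the climb itself, taken across five methods. With the saddle point and the minima on both sides kept as optimised at B3LYP-D3(BJ)/def2-SVP, the barrier in free energy (harmonic, 1 M) above the reactant at its lowest located minimum in the gas phase comes to 21.2 kcal/mol at B3LYP-D3(BJ)/def2-SVP, 20.1 kcal/mol at B3LYP-D3(BJ)/6-31G(d), 19.9 kcal/mol at PBE0-D3(BJ)/def2-SVP, 20.8 kcal/mol at ωB97X-D/def2-TZVP and 18.7 kcal/mol at ωB97M-V/def2-TZVP. The blind forecast of 27.0 kcal/mol for the barrier in free energy (harmonic, 1 M) above the reactant at its lowest located minimum at ωB97M-V/def2-TZVP//B3LYP-D3(BJ)/def2-SVP in the gas phase came out 8.3 kcal/mol too high.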